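Start with what the drawing can be made to say, and nothing beyond it: `C[C:7](=[CH2:1])[N-:3][N+:2]#[C:9]c1cccc(Cl)c1>>C[C:7]1=[N:3][N:2]=[C:9](c2cccc(Cl)c2)[CH2:1]1`. C9 carries a phenyl ring with a chlorine on it, and its neighbour N2 bears a formal positive charge. N3 bears a formal negative charge. C7 carries a methyl group and is doubly bonded to the methylene end, C1. The chain runs C1, C7, N3, N2, C9. The product holds a ring of five atoms. As drawn, from left to right, this step is a 1,5-electrocyclisation of an N-vinyl nitrile imine. The new bond is C9-C1. In the same step, N3-C7 rises to a double bond and C7-C1 drops to a single bond. C9-N2 is drawn triple on the left and double on the right.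

Three things remain open, and the drawing answers none of them. How high is the barrier? How much of that number belongs to the level chosen? And where does the step end?

A height means nothing until its terms are fixed: the level is ωB97M-V/def2-TZVP//B3LYP-D3(BJ)/def2-SVP in the gas phase and the energies are given in electronic energy, unless something else is named; a barrier is counted from the reactant at its lowest located minimum. The calculation finds a barrier in electronic energy above the reactant at its lowest located minimum at ωB97M-V/def2-TZVP//B3LYP-D3(BJ)/def2-SVP in the gas phase that comes to 13.5 kcal/mol.

Is that figure tied to the level? The test is to keep the geometries and change the level. The barrier in electronic energy above the reactant at its lowest located minimum in the gas phase, always with the saddle point and the minima on both sides as optimised at B3LYP-D3(BJ)/def2-SVP, comes to 17.1 kcal/mol at B3LYP-D3(BJ)/def2-SVP, 16.8 kcal/mol at M06-2X/6-311+G(d,p), 17.2 kcal/mol at PBE0-D3(BJ)/def2-SVP, 16.8 kcal/mol at ωB97X-D/def2-SVP and 13.5 kcal/mol at ωB97M-V/def2-TZVP.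

A spread of figures still needs a reference. The natural one is the level at which the geometries were optimised, so each shift has to be taken against it. For the first comparison, going from B3LYP-D3(BJ)/def2-SVP to M06-2X/6-311+G(d,p)//B3LYP-D3(BJ)/def2-SVP, in electronic energy in the gas phase, moves the barrier, counted from the reactant at its lowest located minimum, by 0.3 kcal/mol, which counts as about the same. For the second, going from B3LYP-D3(BJ)/def2-SVP to PBE0-D3(BJ)/def2-SVP//B3LYP-D3(BJ)/def2-SVP, in electronic energy in the gas phase, moves the barrier, counted from the reactant at its lowest located minimum, by 0.1 kcal/mol, which counts as about the same. For the third, going from B3LYP-D3(BJ)/def2-SVP to ωB97X-D/def2-SVP//B3LYP-D3(BJ)/def2-SVP, in electronic energy in the gas phase, moves the barrier, counted from the reactant at its lowest located minimum, by 0.3 kcal/mol, which counts as about the same.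

That leaves the end of the path, where the ring stands closed. The step has a reaction energy in electronic energy between the minima at the two ends of the path at B3LYP-D3(BJ)/def2-SVP in the gas phase that comes to -40.9 kcal/mol. The step also has a reaction energy in electronic energy between the minima at the two ends of the path at ωB97M-V/def2-TZVP//B3LYP-D3(BJ)/def2-SVP in the gas phase that comes to -52.4 kcal/mol.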